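Notes to self on the ring closure of `N/C=C(N)/C=N\O` to `NC1=CN(O)C1N`. The forecaster could see the two drawn structures, the list of bonds that change, the level and the medium. It could see no energy, no length and no bond order from the calculation.

What the drawings show, with labels: `N/[CH:1]=[C:8](N)/[CH:7]=[N:9]\O>>N[CH:1]1[N:9](O)[CH:7]=[C:8]1N`. The chain runs C1, C8, C7, N9. C1 carries an amino group, C8 carries the other amino group, and N9 carries the hydroxyl group. C1-N9 forms, and that closes a ring of four atoms in the product. C8-C1 drops to a single bond, C8-C7 rises to a double bond, and C7-N9 drops to a single bond.

Now the forecast. The forecaster reasoned that closing a four-atom conjugated chain should be difficult, since the two ends would have to twist out of conjugation to overlap. It reasoned that the small ring should cost energy and that the conjugation of the open chain would be given up. The forecaster thought the amino group on C1 and the hydroxyl group on N9 would give the closure some push-pull character, which should bring the barrier down somewhat; the push-pull premise is probably mistaken, since both groups are π donors. The forecaster concluded that the costs of ring closure would still outweigh that supposed help, and its barrier guess was set accordingly. The forecaster argued that a product of higher energy should mean a transition state lying late on the path. It expected the new bond to be already fairly short there, helped by the small size of nitrogen.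

On to the calculation, geometry to begin with. The reacting atoms form a ring of four atoms at the saddle point, and the optimised structure has C1-N9 at 2.19 Å at the transition state. The forecast of 2.05 Å for C1-N9 was 0.14 Å too short, which counts as a hit. For reference, the closed ring shows C1-N9 at 1.55 Å at the product end of the path.

Conventions before any energy: the level is M06-2X/def2-TZVP//B3LYP-D3(BJ)/def2-SVP in the gas phase and the energies are given in electronic energy, unless something else is named; a barrier is counted from the minimum at the reactant end of the path. For the cost of the closure the calculation gives a reaction energy of 17.4 kcal/mol in electronic energy between the minima at the two ends of the path at M06-2X/def2-TZVP//B3LYP-D3(BJ)/def2-SVP in the gas phase. The climb itself comes out as a 52.8 kcal/mol barrier in electronic energy above the minimum at the reactant end of the path at M06-2X/def2-TZVP//B3LYP-D3(BJ)/def2-SVP in the gas phase. On the height of that climb, the blind forecast of 40.0 kcal/mol for the barrier in electronic energy above the minimum at the reactant end of the path at M06-2X/def2-TZVP//B3LYP-D3(BJ)/def2-SVP in the gas phase was 12.8 kcal/mol too low.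

Next question: how far have the bonds come at the saddle point? A definition is needed here: by bond order is meant the Wiberg bond order in the IAO basis, by charge the IAO charge, at B3LYP-D3(BJ)/def2-SVP. The new bond shows a bond order of 0.44 for C1-N9 at the transition state, and C1-N9 has covered 47% of the way to its product bond order. Around the rest of the ring I find a bond order of 1.19 for C8-C1, a bond order of 1.50 for C8-C7 and a bond order of 1.28 for C7-N9. Along the path the bonds change in one stage. As for where the saddle point sits on the path, the blind forecast that the transition state would be late does not hold: the transition state is central.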